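For `COC(=O)c1ccc[n:1][c:8]1[N:5]=[N+:4]=[N-:6]>>COC(=O)c1ccc[n:1]2[c:8]1[n:5][n:4][n:6]2`, how far along its path does the saddle point lie, and where does that stand among steps of its own kind?

Let us start with the bonds. One bond has to be made, N1-N6, and it joins the ring nitrogen N1 to the end nitrogen N6 of the azide group. The drawn reaction has no bond that has to be broken outright: every atom keeps the neighbours it had, and N1-N6 is added to them. Two further bonds take part, C8-N5 and N4-N6: their atoms stay joined on both sides, and their change is one of bond order.

As drawn, from left to right, this step is an azide-tetrazole ring closure.

Now read the reactant atom by atom. Its core is a six-membered pyridine ring with one nitrogen. That ring nitrogen is N1. It carries no substituent, and its two ring neighbours are C8 and a carbon bearing hydrogen. C8 is the ring carbon that holds the azide group, attached through N5. From N5 the chain runs through N4 to N6. As drawn, N4 has a formal positive charge and N6 a formal negative charge, and the molecule is neutral overall. On its other side, C8 is bonded to the ring carbon that bears the methyl ester group, so the ester and the azide stand on neighbouring ring carbons. The three remaining ring carbons bear hydrogen.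

Now the product. Reactant and product hold the same atoms, so this is one molecule closing on itself. The product has two fused rings: the six-membered ring of the reactant and a new five-membered ring. The new ring holds four nitrogens and one carbon. Going round it, one meets N1, C8, N5, N4 and N6, and the new bond N1-N6 closes the ring. N1 and C8 belong to both rings. The product is drawn with no formal charges. The methyl ester group stands on the same carbon next to C8 as in the reactant.

How far a bond has come means the share that it has made of its change in Wiberg bond order between the path's two ends; energies are electronic, at B3LYP-D3(BJ)/def2-SVP, in the gas phase, counted from the minimum at the reactant end of the path. The barrier comes to 20.5 kcal/mol, the reaction energy to +0.5 kcal/mol. The saddle point in numbers: N1-N6 2.00 Å (bond order 0.42). The forming bond has come 34% of its way at the saddle point; the 382 steps of its class computed alike show a median of 36%, eight of ten between 23% and 39%: this step lies inside that span. These steps split at their median reaction energy, +0.9 kcal/mol: the half with the lower reaction energies has its saddle points at a median of 25%, the other half at 38%: in this class the bonds have come less far at the saddle points of the steps with the lower reaction energies; this step is of the half with the lower reaction energies. Three classes, computed alike and ordered by their median reaction energies, each with that median and, behind it, the median of how far the bonds have come at its saddle points: a Diels-Alder reaction, 3,848 steps: -34.9 kcal/mol, 35%; a [2+2] cycloaddition of a ketene with a carbonyl compound to a beta-lactone, 342 steps: -30.7 kcal/mol, 34%; this step's class, 382 steps: +0.9 kcal/mol, 36%. In this step's class the bonds have come within 13 points of the class's median in eight of ten or more of the steps: so much to allow for on a next step of the class; less far the lower that next step's reaction energy. With the geometries unchanged, a better level, ωB97M-V/def2-TZVP, gives this step a reaction energy of -5.5 kcal/mol. In electronic energy the step is therefore downhill, not uphill. At ωB97M-V/def2-TZVP the median reaction energy for this step's class would be about -5 kcal/mol in place of +0.9 kcal/mol, so over half of the steps counted for it are downhill, not uphill.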